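Which bonds have to be made and broken between the labelled atoms of `C[C:2]#[N+:5][N-:4]/[C:8](C)=[N:1]/c1ccncc1>>C[c:2]1[n:5][n:4][c:8](C)[n:1]1-c1ccncc1`, and where does the barrier of this step stand among its like?

The step drawn here, read from left to right, is a ring closure of an N-imidoyl nitrile imine to a 4H-1,2,4-triazole.

One bond has to be made, C2-N1, and none is drawn as broken outright. The reactant is an open chain running from N1 through C8, N4 and N5 to C2. C2 carries a methyl group and is triple-bonded to N5, which bears the formal positive charge. N4, singly bonded to N5 and to C8, bears the formal negative charge. C8 carries the second methyl group and is double-bonded to N1, and N1 carries a pyridine ring through the ring carbon para to the pyridine nitrogen. Closing the chain joins its two ends, N1 and C2. C2-N5 drops from a triple to a double bond, N4-C8 rises to a double bond, and C8-N1 drops to a single bond. The product has a new five-membered ring, in which N1 is bonded to C2, C8 and the pyridine carbon, C2 bears its methyl group between N1 and N5, and the formal charges on N4 and N5 are gone.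

Barriers from the reactant at its lowest located minimum, in electronic energy, in the gas phase, on geometries optimised at B3LYP-D3(BJ)/def2-SVP. The barrier of this step: 6.8 kcal/mol at B3LYP/def2-SVP; 5.5 kcal/mol at B3LYP-D3(BJ)/def2-SVP; the move, -1.3 kcal/mol. Computed alike, 65 steps of its class show a median move of -1.5 kcal/mol; eight of ten are found in the span from -1.7 kcal/mol to -1.1 kcal/mol: this step lies inside that span. Take what B3LYP/def2-SVP gives for the barrier of a next step computed alike, add the class's median, and the result estimates the B3LYP-D3(BJ)/def2-SVP barrier within an allowance of 0.4 kcal/mol: eight of ten or more of the steps counted came within the allowance. The bare distance between this step's two barriers is 1.3 kcal/mol; the sum comes to 5.3 kcal/mol with the median, 0.2 kcal/mol away: within the allowance. This step is itself among the 65 steps counted.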